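The groups on and next to the reacting atoms can be read off the reaction as drawn: `O=c1o[cH:6][c:1](C(F)(F)F)[cH:2][cH:4]1.CCOC(=O)[C:9]#[CH:5]>>CCOC(=O)[C:9]1=[CH:5][C@@H:6]2OC(=O)[C@H:4]1[CH:2]=[C:1]2C(F)(F)F`. The step drawn here, read from left to right, is a Diels-Alder reaction of a 2-pyrone with an alkyne.

The pyrone is a six-membered ring that holds one oxygen atom and a lactone carbonyl group, and its reacting carbons are C6, C1, C2 and C4. C6 bears a hydrogen and is bonded to the ring oxygen. C4 bears a hydrogen and is bonded to the carbonyl carbon. Between them, C1 carries the trifluoromethyl group and C2 a hydrogen. The alkyne is terminal: C5 bears a hydrogen and C9 bears the ethyl ester group. The ester group thus stands directly on a reacting atom, whereas the trifluoromethyl group stands on C1, a ring carbon that gains no new partner.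

Two bonds form, C4-C9 and C6-C5. The ester-bearing alkyne carbon is joined to the pyrone carbon beside the carbonyl group, and the hydrogen-bearing alkyne carbon to the pyrone carbon beside the ring oxygen. C4-C2 and C1-C6 each drop to a single bond, and C2-C1 rises to a double bond. C9-C5, a triple bond in the alkyne, is a double bond in the product.

New in the product is a six-membered ring of carbon atoms, spanned at C4 and C6 by the lactone bridge. C4 and C6 are stereocentres, each with one hydrogen. C1 and C9 keep their groups on alkene carbons, and C2 and C5 each hold one hydrogen.

The geometries come from B3LYP-D3(BJ)/def2-SVP; the barriers, electronic energies in the gas phase, count from the separated molecules. Between M06-2X/def2-TZVP and ωB97M-V/def2-TZVP this step's barrier moves by -0.6 kcal/mol: from 20.7 kcal/mol to 20.1 kcal/mol. The class's own record, 163 steps computed alike: a median move of -0.5 kcal/mol, eight of ten from -1.0 kcal/mol to -0.1 kcal/mol: this step lies inside that span. Between M06-2X/def2-TZVP and ωB97M-V/def2-TZVP the class's median move is small, -0.5 kcal/mol: on a next step of this class computed alike it is the allowance that counts: 0.5 kcal/mol around the barrier at M06-2X/def2-TZVP with the median added, as in eight of ten or more of these steps. This step's own sum, 20.2 kcal/mol, misses its barrier at ωB97M-V/def2-TZVP by 0.1 kcal/mol: within the allowance; with nothing added the two barriers lie 0.6 kcal/mol apart; this step is one of the 163 steps counted.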